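`CCO[C@H:5]([CH:1]=[CH2:9])[O:8][C:4](C)=[CH2:7]`

One bond has to be made and one has to be broken: C7-C9 forms, and O8-C5 breaks. The reactant is `CCO[C@H:5]([CH:1]=[CH2:9])[O:8][C:4](C)=[CH2:7]`. In it C5 carries the ethoxy group, the vinyl group made of C1 and C9, and the oxygen O8. O8 leads on to C4, which bears a methyl group and the methylene end C7.

What becomes of the bonds in between? C4-O8 rises to a double bond, and C5-C1 rises to a double bond. C7-C4 drops to a single bond, and C1-C9 drops to a single bond. The product is the ketone `CCO/[CH:5]=[CH:1]\[CH2:9][CH2:7][C:4](C)=[O:8]`, in which C5 still holds its ethoxy group.

What shape do the reacting atoms take at the saddle point? They form a ring of six atoms, C7, C4, O8, C5, C1 and C9, and this ring is a chair. The saddle point and the minima on both sides were optimised at B3LYP-D3(BJ)/def2-SVP in the gas phase. Every other level named below is a single point on those structures.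

How high is the barrier of this step, and how much does the answer depend on the level that is asked? A convention comes in here: energies are given in electronic energy at B3LYP-D3(BJ)/def2-SVP in the gas phase, unless something else is named, and a barrier is counted from the reactant at its lowest located minimum.

For the barriers, keeping the structures of the saddle point and of the minima on both sides as B3LYP-D3(BJ)/def2-SVP gave them, the barrier in electronic energy above the reactant at its lowest located minimum in the gas phase is 22.9 kcal/mol at B3LYP-D3(BJ)/def2-SVP, 22.9 kcal/mol at B3LYP-D3(BJ)/def2-TZVP and 29.9 kcal/mol at ωB97X-D/def2-SVP.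

What do the two sides of the step differ by in energy? At the level of the geometry the calculation gives a reaction energy of -19.0 kcal/mol in electronic energy between the separate, relaxed molecules of the two sides at B3LYP-D3(BJ)/def2-SVP in the gas phase. The second level yields a reaction energy of -17.7 kcal/mol in electronic energy between the separate, relaxed molecules of the two sides at B3LYP-D3(BJ)/def2-TZVP//B3LYP-D3(BJ)/def2-SVP in the gas phase. From the third level comes a reaction energy of -20.1 kcal/mol in electronic energy between the separate, relaxed molecules of the two sides at ωB97X-D/def2-SVP//B3LYP-D3(BJ)/def2-SVP in the gas phase.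

What is the shift of the barrier against the geometry's own level? With the other basis set, going from B3LYP-D3(BJ)/def2-SVP to B3LYP-D3(BJ)/def2-TZVP//B3LYP-D3(BJ)/def2-SVP, in electronic energy in the gas phase, moves the barrier, counted from the reactant at its lowest located minimum, by 0.0 kcal/mol, which counts as about the same.

And for the remaining level, going from B3LYP-D3(BJ)/def2-SVP to ωB97X-D/def2-SVP//B3LYP-D3(BJ)/def2-SVP, in electronic energy in the gas phase, raises the barrier, counted from the reactant at its lowest located minimum, by 7.0 kcal/mol.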